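Read the drawing first: `O=C1c2c(cccc2N(C[N:1]2CCCCC2)C1=O)Br.[CH3:8][Br:2]>>c12C(=O)C(=O)N(C[N+:1]3([CH3:8])CCCCC3)c1cccc2Br.[Br-:2]`. N1 is the nitrogen of the saturated ring, bonded to two ring carbons and to the methylene group that joins it to the amide nitrogen of the bicyclic dione. It bears no hydrogen. The aryl bromine sits on the benzene ring of the substrate, and its carbon-bromine bond stays intact. C8 is a methyl carbon: three hydrogens and Br2, nothing else. On the product side N1 carries four carbons and a formal positive charge, and Br2 is bromide. So N1-C8 forms and C8-Br2 breaks. As drawn, the step is a halide displacement at carbon by a tertiary amine.

Open questions for later me: how far apart are N1, C8 and Br2 in the transition structure, how much bond is there in each case, which partner gives up charge, and how high does the barrier lie?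

Reference lengths come next. The reactant side has C8-Br2 of length 1.94 Å in the path's first minimum, and the product side has an N1-C8 length of 1.49 Å at the product end. The saddle point shows N1-C8 of length 1.97 Å and C8-Br2 at 2.45 Å in the transition state.

Now the bonding in that structure. GFN2-xTB yielded both the charges and the Wiberg bond orders. The calculation puts a bond order of 0.36 for N1-C8 at the transition state beside a bond order of 0.57 for C8-Br2.

Charge next, for the question of which partner gives: the substrate has given up charge at the transition state, and the bromomethane has taken up charge at the transition state.

Last question, the height. The measure is gas-phase electronic energy, from the separate molecules, except where stated. A neural network potential named OrbMol v2 supplied the energies and geometries. For this step the calculation arrives at a barrier of 25.0 kcal/mol. The path started from a single initial conformer. The potential was fitted to ωB97M-V in def2-TZVPD.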